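`C=C[C:5]#[N+:7][O-:8].CO/[CH:3]=[CH:2]/C#N`

The five atoms C5, N7, O8, C3 and C2 make up the ring in which the bonds change at the transition state. Three of these atoms come from one molecule and two from the other. The three-atom unit belongs to the vinyl nitrile oxide `C=C[C:5]#[N+:7][O-:8]`: C5 is joined to N7 by a triple bond, N7 carries the formal positive charge, and O8, bound to N7, carries the formal negative charge. The one substituent on this unit is a vinyl group, which stands on C5.

The two-atom unit is the double bond of the alkene `CO/[CH:3]=[CH:2]/C#N`, which joins C3 and C2. Each of these carbons bears one hydrogen and one other group: a methoxy group, attached through its oxygen, on C3, and a cyano group, attached through its carbon, on C2. The two groups are drawn on opposite sides of the double bond, in the (E) arrangement.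

In this single step, the new bond C5-C2 forms between the substituted carbon of the three-atom unit and the cyano-bearing carbon, and the new bond O8-C3 forms between the oxygen and the methoxy-bearing carbon. In the same step, C5-N7 goes from a triple to a double bond, and C2-C3 drops to a single bond.

The product `C=C[C:5]1=[N:7][O:8][C@@H:3](OC)[C@@H:2]1C#N` has a five-membered ring and is drawn with no formal charges. In that ring, N7 and O8 remain neighbours. The vinyl group stays on C5, which is now bonded to N7, C2 and the vinyl carbon. The methoxy group stays on C3, next to the ring oxygen, and the cyano group stays on C2, between C3 and C5. The drawing defines the configuration at both C3 and C2, and each of these carbons keeps its hydrogen.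

For this reaction's class there is a card, counted over 33 reactions that we computed ourselves; as drawn, each is a 1,3-dipolar cycloaddition of a nitrile oxide to an alkene, and each has a path that joins its two ends; all of them pair a nitrile oxide with an (E)-1,2-disubstituted alkene, and vary in the group on the nitrile oxide's carbon and in the (E) group on the beta carbon of the unsaturated nitrile. At ωB97M-V/def2-TZVP//B3LYP-D3(BJ)/def2-SVP in the gas phase, all energies are electronic; a barrier counts from the separated molecules. The card's median barrier is 14.0 kcal/mol, and eight of ten of its barriers lie between 10.8 kcal/mol and 21.3 kcal/mol. As an estimate for a member left out, the median of the others has a mean absolute error of 4.5 kcal/mol; for 9% of the members it lies within two kcal/mol. The card's estimate for this reaction, made without it, comes to 15.1 kcal/mol. Calculated, the barrier is 12.2 kcal/mol. Against the card's middle eight tenths this barrier lies inside the span. The estimate missed by 2.9 kcal/mol, too high; that is smaller than the card's mean error of 4.5 kcal/mol. At the saddle point, C5-C2: between 2.04 Å and 2.20 Å in eight of ten of the card's reactions, 2.13 Å by the card's estimate, 2.21 Å in the calculation; O8-C3: between 2.25 Å and 2.45 Å in eight of ten of the card's reactions, 2.32 Å by the card's estimate, 2.31 Å in the calculation. The saddle point is early, judged by how far the bond changes have come.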